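How far along its path does the saddle point lie when this ketene meets this alkyne, and how does that stand beside other steps of its kind?

Let us start from the drawing: `Fc1c(F)c(F)c([C:2]([CH:3]=[C:7]=[O:1])=[O:8])c(F)c1F.CO[C:5]#[CH:4]>>CO[c:5]1[o:8][c:2](-c2c(F)c(F)c(F)c(F)c2F)[cH:3][c:7](=[O:1])[cH:4]1`.

Take the ketene `[O:1]=[C:7]=[CH:3][C:2](=[O:8])c1c(F)c(F)c(F)c(F)c1F` atom by atom. C2 is a carbonyl carbon: it holds O8 by a double bond and carries a pentafluorophenyl group, a benzene ring with five fluorine atoms, two of them on the ring carbons beside the one bonded to C2. Next to C2 stands C3, which bears one hydrogen and is double-bonded to C7. C7 in turn holds O1 by a second double bond. Now the alkyne `[CH:4]#[C:5]OC`. C5 bears a methoxy group, C4 bears one hydrogen, and a triple bond joins the two.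

The step drawn here, read from left to right, is a [4+2] cycloaddition of an alpha-oxoketene with an alkyne to a 4H-pyran-4-one.

Reading the labels across the arrow, two bonds form. O8-C5 joins the carbonyl oxygen to the carbon with the methoxy group, and C7-C4 joins the central carbon of the ketene to the alkyne carbon with the hydrogen. The chain O8, C2, C3, C7 of the ketene thus spans C5 and C4 of the alkyne. Nothing breaks as drawn; the other changes are changes of order. O8-C2 drops to a single bond. C2-C3 rises to a double bond. C3-C7 drops to a single bond. C5-C4, a triple bond in the alkyne, stands as a double bond in the product.

The product `CO[c:5]1[cH:4][c:7](=[O:1])[cH:3][c:2](-c2c(F)c(F)c(F)c(F)c2F)[o:8]1` holds a six-membered ring of five carbons and one oxygen. In that ring O8 lies between C5, still with its methoxy group, and C2, still with its pentafluorophenyl group. C7 keeps O1 as a carbonyl group and stands between C3 and C4, each with its hydrogen. How far have O8-C5 and C7-C4 each come at the saddle point?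

A bond's progress is the share made of its change in Wiberg bond order from end to end of the path; the energies, electronic, in the gas phase, at B3LYP-D3(BJ)/def2-SVP, count from the complex of the two partners.

The barrier comes to 10.0 kcal/mol, the reaction energy to -66.8 kcal/mol.

At the saddle point O8-C5 measures 2.68 Å (bond order 0.02) and C7-C4 measures 2.15 Å (bond order 0.28).

On the mean the two forming bonds have come 13% of their way at the saddle point; the 102 steps of its class computed alike show a median of 24%, eight of ten between 15% and 27%: this step lies under the lower end of that span.

Halved at the median of their reaction energies, -58.8 kcal/mol, these steps show a median of 21% at the saddle points of the more downhill half and of 26% in the other half: in this class the bonds have come less far at the saddle points of the more downhill steps; this step is of the more downhill half.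

Beside two other classes computed alike, from the most downhill on, each with its median reaction energy and the median of how far the bonds have come at its saddle points: this step's class, 102 steps: -58.8 kcal/mol, 24%; a 1,3-shift of a silyl group from carbon to oxygen, 56 steps: -7.7 kcal/mol, 54%; a ring opening of an aziridine to an azomethine ylide, 51 steps: -1.2 kcal/mol, 58%.

In 0 of every 100 steps of this step's class the bond that stands in O8-C5's place is further along at the saddle point than the one in C7-C4's, in 81 the other way round; in 19 the two are level or no call can be made; in this step C7-C4 is the further along.

On a next step of this step's class allow for 9 points to either side of the class's median: eight of ten or more of its steps lie within that; less far the more downhill that next step is. At the more reliable ωB97M-V/def2-TZVP the median reaction energy for the ring opening of an aziridine to an azomethine ylide would be about +7 kcal/mol in place of -1.2 kcal/mol, so over half of the steps counted for it are uphill, not downhill.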